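`C=[C:8](C[C:9](O)=[C:6]=[O:2])[OH:7]`

The bonds to watch are C9-C8, O7-C6 and C8-O7, and here is the step that makes and breaks them: `C=[C:8](C[C:9](O)=[C:6]=[O:2])[OH:7]>>C=[C:8]1C[C:9]1(O)[C:6](=[O:2])[OH:7]`. A carbon-carbon bond forms, a carbon-oxygen bond forms, a carbon-oxygen bond breaks and a carbon-carbon double bond becomes a single bond: this step and the other members of its class, steps that start from one molecule, taken from a public data set and computed anew, share this pattern of bonds. The sorting looks at the changing bonds and at which of them share an atom, at nothing beyond in the molecule; the members hold up to 10 non-hydrogen atoms. What are you looking at in the reactant? It is an open chain of five carbons, with a ketene at one end and an enol at the other. C6 is the ketene carbon, doubly bonded to both C9 and O2. C9 bears a hydroxyl group of its own and is joined through a methylene carbon to C8. C8 is the enol carbon: it bears the hydroxyl oxygen O7, that same methylene carbon, and a double bond to a terminal methylene group. What has to change? The hydroxyl oxygen O7 has to pass from carbon to carbon: C8-O7 breaks and O7-C6 forms. Between the two carbons that flank the methylene link, C9-C8 forms, and on the ketene side C9-C6 drops to a single bond. And what do you get? The product is an isomer of the reactant with a new three-membered ring of C8, C9 and the methylene carbon between them. In it, C9 carries a carboxylic acid group, in which C6 bears O2 and O7. The geometries come from B3LYP-D3(BJ)/def2-SVP; the barriers, electronic energies in the gas phase, count from the minimum at the reactant end of the path. The barrier of this step: 56.8 kcal/mol at M06-2X/def2-TZVP; 55.4 kcal/mol at ωB97M-V/def2-TZVP; the move, -1.4 kcal/mol. Among the 125 steps of its class computed alike the median move is -2.7 kcal/mol; between -3.8 kcal/mol and -1.8 kcal/mol lie eight of ten: this step lies over the upper end of that span. The barrier at ωB97M-V/def2-TZVP of a next step computed alike is estimated by its barrier at M06-2X/def2-TZVP with the class's median added, give or take 1.1 kcal/mol: eight of ten or more of the counted steps lay inside. This step itself: 56.8 kcal/mol at M06-2X/def2-TZVP against 55.4 kcal/mol at ωB97M-V/def2-TZVP, 1.4 kcal/mol apart; with the median added 54.1 kcal/mol, 1.3 kcal/mol apart: outside the allowance. This step is itself among the 125 steps counted.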